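Student: When someone quotes the barrier for fluoride displacing bromide from this benzylic bromide, which number do they mean?

Tutor: Start with the drawing. The substrate `Fc1ccc([CH2:1][Br:5])cc1` has a methylene carbon, C1, that carries Br5, two hydrogens and a benzene ring, and the ring bears a fluorine opposite to the methylene group. The other reactant is the bare anion `[F-:8]`. The F8-C1 bond forms and the C1-Br5 bond breaks, which leaves `FCc1ccc(F)cc1` and `[Br-]`.

A forecaster who saw only these structures reasoned that the ring next to C1 should ease the substitution compared with a plain alkyl bromide. It thought that bromide would leave readily. It expected the ring fluorine to matter little for the barrier. The forecaster argued that a continuum would stabilise the small anion more than the spread-out charge at the saddle point, and that this should push the barrier up. For the reaction energy, the forecaster reasoned that the new carbon-fluorine bond should be much stronger than the carbon-bromine bond given up. It expected the continuum's better stabilisation of fluoride over bromide to cancel part of that gain.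

Before any energy, one convention: energies are given in electronic energy at ωB97M-V/def2-TZVP//B3LYP-D3(BJ)/ma-def2-SVP (with p functions on hydrogen) in a conductor-like polarizable continuum model of acetonitrile, unless something else is named, and a barrier is counted from the separated molecules; the geometries were optimised in that medium too. For the height of the saddle point, the blind forecast of 13.0 kcal/mol for the barrier in electronic energy above the separated molecules at ωB97M-V/def2-TZVP//B3LYP-D3(BJ)/ma-def2-SVP (with p functions on hydrogen) in a conductor-like polarizable continuum model of acetonitrile was 8.1 kcal/mol too high. Between the two sides of the equation, the blind forecast of -22.0 kcal/mol for the reaction energy in electronic energy between the separate, relaxed molecules of the two sides at ωB97M-V/def2-TZVP//B3LYP-D3(BJ)/ma-def2-SVP (with p functions on hydrogen) in a conductor-like polarizable continuum model of acetonitrile was 8.0 kcal/mol too high.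

That is one number for this saddle point, and there are others. The level of theory can be exchanged: keeping the structures of the saddle point and of the minima on both sides as B3LYP-D3(BJ)/ma-def2-SVP (with p functions on hydrogen) gave them, the barrier in electronic energy above the separated molecules in a conductor-like polarizable continuum model of acetonitrile is 6.8 kcal/mol at B3LYP-D3(BJ)/ma-def2-SVP (with p functions on hydrogen), 1.6 kcal/mol at B3LYP-D3(BJ)/def2-TZVP, 4.3 kcal/mol at PBE0-D3(BJ)/def2-TZVP, 6.8 kcal/mol at ωB97X-D/def2-TZVP and 4.9 kcal/mol at ωB97M-V/def2-TZVP.

The medium comes next, with three continua set against no medium at all. For the first of them, going from the gas phase to a conductor-like polarizable continuum model of dichloromethane at B3LYP-D3(BJ)/ma-def2-SVP (with p functions on hydrogen), both on the geometries optimised in a conductor-like polarizable continuum model of acetonitrile, in electronic energy, raises the barrier, counted from the separated molecules, by 28.9 kcal/mol. In the medium of the geometries, going from the gas phase to a conductor-like polarizable continuum model of acetonitrile at B3LYP-D3(BJ)/ma-def2-SVP (with p functions on hydrogen), both on the geometries optimised in a conductor-like polarizable continuum model of acetonitrile, in electronic energy, raises the barrier, counted from the separated molecules, by 31.3 kcal/mol. With the third continuum, going from the gas phase to a conductor-like polarizable continuum model of water at B3LYP-D3(BJ)/ma-def2-SVP (with p functions on hydrogen), both on the geometries optimised in a conductor-like polarizable continuum model of acetonitrile, in electronic energy, raises the barrier, counted from the separated molecules, by 31.8 kcal/mol.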